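`CC(C)/[CH:6]=[S+:8]/[O-:1].CCO[C:3](C)=[CH2:4]>>CCO[C@:3]1(C)[O:1][S:8][C@@H:6](C(C)C)[CH2:4]1`

`CC(C)/[CH:6]=[S+:8]/[O-:1].C[C:3](C1CC1)=[CH2:4]>>CC(C)[C@H:6]1[S:8][O:1][C@:3](C)(C2CC2)[CH2:4]1`

Taken from left to right as drawn, the one reaction is a 1,3-dipolar cycloaddition of a sulfine (a thiocarbonyl oxide) to an alkene and so is the other.

One group separates the two reactions: C3 of the alkene carries an ethoxy group in the ethoxy member and a cyclopropyl group in the cyclopropyl member. On the left-hand side of each reaction stand two molecules: the sulfine, in which C6 is doubly bonded to S8 and S8 bears O1, and an alkene, in which C3 is doubly bonded to the methylene carbon C4. S8 carries a formal positive charge and O1 a formal negative one. On the right-hand side of each stands one molecule, a ring of five atoms running O1, S8, C6, C4, C3, with no formal charges. Two bonds are new there, in both members alike: C6-C4 forms between the sulfine carbon and the methylene end of the alkene, and O1-C3 forms between the sulfine oxygen and the other alkene carbon. C6-S8 drops to a single bond, and C4-C3 drops to a single bond. No pair of atoms bonded on the left-hand side is parted on the right-hand side. The changed group sits directly on C3, an atom whose bonds change: on the left-hand side C3 is an alkene carbon, and on the right-hand side a ring carbon bonded to O1. The ethoxy group is attached to C3 through its oxygen, the cyclopropyl group through a carbon of its three-membered ring.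

Right-hand side less left-hand side, taken between the separate, relaxed molecules of the two sides: that is either member's reaction energy; lower means further towards the negative; at 1.0 kcal/mol or less apart, two reaction energies are too close to call; neither the kind of energy nor the level changes: each number is an electronic reaction energy at B3LYP-D3(BJ)/def2-SVP; structures are not part of the comparison: reactants and products are the gas-phase ones in both media. The ethoxy member's reaction energy in the gas phase amounts to -48.8 kcal/mol, the cyclopropyl member's to -47.2 kcal/mol; the difference comes to 1.6 kcal/mol, and the lower value belongs to the ethoxy member. The reaction energies in a conductor-like polarizable continuum model of acetonitrile are -45.1 kcal/mol (the ethoxy member) and -43.9 kcal/mol (the cyclopropyl member): the ethoxy member is lower in reaction energy by 1.2 kcal/mol. The difference, the cyclopropyl member's reaction energy less the ethoxy member's, is what a formal exchange would cost or give: the cyclopropyl member's reaction forwards together with the ethoxy member's backwards. From the gas phase to the conductor-like model of acetonitrile, +3.7 kcal/mol is the shift of the ethoxy member's reaction energy and +3.3 kcal/mol that of the cyclopropyl member's; the difference between the two changes by 0.4 kcal/mol, from +1.6 kcal/mol to +1.2 kcal/mol. Within the class (480 counted pairs from 376 reactions), a pair's difference changes by a median of 0.6 kcal/mol, against 3.4 kcal/mol for a reaction energy alone, both as sizes; in eight pairs out of ten the change is 1.1 kcal/mol or less; 374 pairs can be ranked in the gas phase, and in the conductor-like model of acetonitrile the ranking is unchanged in 338, reversed in none and lost, as too close, in 36; this pair is part of that count. For one more pair from the class, estimate the difference in the conductor-like model of acetonitrile by the one in the gas phase; eight times out of ten the two lie within 1.1 kcal/mol; in 338 of the 374 ranked pairs the lower member stays the same; single reaction energies are shifted at least twice as much, 3.4 kcal/mol against 0.6 kcal/mol in the median; agreement between the two settings is counted; the accuracy of the continuum model is a separate matter. This pair's own difference changes by 0.4 kcal/mol between the two settings, within the rule's 1.1 kcal/mol; and the ethoxy member keeps the lower reaction energy from the gas phase to the conductor-like model of acetonitrile.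

How often such an estimate holds was counted on some computed cases of the class; for further cases it may hold less often.

Oxidised sulfur needs a larger basis than def2-SVP. With the geometries unchanged, a better level, ωB97M-V/def2-TZVP, gives gas-phase reaction energies of -40.1 kcal/mol for the ethoxy member and -38.6 kcal/mol for the cyclopropyl member.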